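`N#Cc1ccc([C:5]([CH2:3][CH2:7][CH:4]=[CH2:1])=[CH2:2])cc1`

C1-C2 forms and C7-C3 breaks, and that is the step we put on the board: `N#Cc1ccc([C:5]([CH2:3][CH2:7][CH:4]=[CH2:1])=[CH2:2])cc1>>N#Cc1ccc([C:5](=[CH2:3])[CH2:2][CH2:1][CH:4]=[CH2:7])cc1`.

As drawn, from left to right, this step is a Cope rearrangement. The molecules on the two sides of this step are the same, though atoms have changed places: the step is degenerate.

Let us walk along the chain in the reactant. C5 carries the benzene ring with the cyano group, and C5 is joined to C2 by a double bond. From C5 we go to C3, from C3 to C7, from C7 to C4, and C4 is joined to C1 by a second double bond. C1 and C2 are methylene ends, so these are the two atoms that meet. C3 and C7 are the two methylene groups in the middle of the chain, and the link between them is lost. In the product, C5-C2 drops to a single bond and C1-C4 drops to a single bond. C3-C5 rises to a double bond and C4-C7 rises to a double bond. C3 is now the methylene end on C5, and C7 is the methylene end on C4.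

The saddle point and the minima on both sides were optimised at B3LYP-D3(BJ)/def2-SVP. At the saddle point the reacting atoms form a ring of six atoms, and its shape is a boat. Every other level on our list is a single point on those structures. So how high does this saddle point stand above the reactant? What number does each level give, and how far apart do those numbers lie? What reaction energy does each level give?

On this board, the level is B3LYP-D3(BJ)/def2-SVP in the gas phase, the energies are given in electronic energy and a barrier is counted from the reactant at its lowest located minimum, unless something else is named.

As the reference for our list, the calculation gives a barrier of 37.3 kcal/mol at B3LYP-D3(BJ)/def2-SVP in the gas phase, in electronic energy, above the reactant at its lowest located minimum. Beside it we write a barrier of 36.9 kcal/mol at B3LYP-D3(BJ)/6-31G(d)//B3LYP-D3(BJ)/def2-SVP in the gas phase, in electronic energy, above the reactant at its lowest located minimum. The next line on the board carries a barrier of 38.7 kcal/mol at PBE0-D3(BJ)/def2-TZVP//B3LYP-D3(BJ)/def2-SVP in the gas phase, in electronic energy, above the reactant at its lowest located minimum. Then we write down a barrier of 41.5 kcal/mol at M06-2X/def2-TZVP//B3LYP-D3(BJ)/def2-SVP in the gas phase, in electronic energy, above the reactant at its lowest located minimum. The last line of this column is a barrier of 44.1 kcal/mol at ωB97X-D/6-311+G(d,p)//B3LYP-D3(BJ)/def2-SVP in the gas phase, in electronic energy, above the reactant at its lowest located minimum.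

Now we turn to the two ends of the path. For the geometry's own level, the computed value is a reaction energy of 0.0 kcal/mol at B3LYP-D3(BJ)/def2-SVP in the gas phase, in electronic energy, between the reactant and the product, each at its lowest located minimum. The next two entries are a reaction energy of 0.0 kcal/mol at B3LYP-D3(BJ)/6-31G(d)//B3LYP-D3(BJ)/def2-SVP in the gas phase, in electronic energy, between the reactant and the product, each at its lowest located minimum and a reaction energy of 0.0 kcal/mol at PBE0-D3(BJ)/def2-TZVP//B3LYP-D3(BJ)/def2-SVP in the gas phase, in electronic energy, between the reactant and the product, each at its lowest located minimum. The remaining two entries are a reaction energy of 0.0 kcal/mol at M06-2X/def2-TZVP//B3LYP-D3(BJ)/def2-SVP in the gas phase, in electronic energy, between the reactant and the product, each at its lowest located minimum and a reaction energy of 0.0 kcal/mol at ωB97X-D/6-311+G(d,p)//B3LYP-D3(BJ)/def2-SVP in the gas phase, in electronic energy, between the reactant and the product, each at its lowest located minimum.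

Back to the barriers, where we set each level against the geometry's own, in the order of our list. Taking the line next to the reference, from B3LYP-D3(BJ)/def2-SVP to B3LYP-D3(BJ)/6-31G(d)//B3LYP-D3(BJ)/def2-SVP the barrier, counted from the reactant at its lowest located minimum, moves by 0.4 kcal/mol: the two values count as about the same; both barriers are in electronic energy in the gas phase. On the next line, from B3LYP-D3(BJ)/def2-SVP to PBE0-D3(BJ)/def2-TZVP//B3LYP-D3(BJ)/def2-SVP the barrier, counted from the reactant at its lowest located minimum, rises by 1.4 kcal/mol; both barriers are in electronic energy in the gas phase. Then, from B3LYP-D3(BJ)/def2-SVP to M06-2X/def2-TZVP//B3LYP-D3(BJ)/def2-SVP the barrier, counted from the reactant at its lowest located minimum, rises by 4.2 kcal/mol; both barriers are in electronic energy in the gas phase. We close the column with the last line: from B3LYP-D3(BJ)/def2-SVP to ωB97X-D/6-311+G(d,p)//B3LYP-D3(BJ)/def2-SVP the barrier, counted from the reactant at its lowest located minimum, rises by 6.8 kcal/mol; both barriers are in electronic energy in the gas phase.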